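`c1cc2c(c(c1)S(N1CC[CH2:1][C@H:9]1[C:5]([NH:3][c:4]1ccccc1CC)=[O:6])(=O)=[O:2])[n:8]ccc2`

A: Every bond stays in place across this step, from the pyrrolidine ring to the quinoline sulfonyl group on its nitrogen and the ortho-ethyl aryl ring on N3.

B: Here is the molecule: `c1cc2c(c(c1)S(N1CC[CH2:1][C@H:9]1[C:5]([NH:3][c:4]1ccccc1CC)=[O:6])(=O)=[O:2])[n:8]ccc2`. The moving part is C5-N3, the link between the carbonyl carbon and the amide nitrogen.

A: No bond forms or breaks: this is a turn about the carbon-nitrogen bond in an N-aryl amide. The carbonyl carbon C5 carries O6 and the ring carbon C9, while N3 carries C4 and H3. The ethyl group sits on the aryl carbon next to C4. Behind both geometries and energies stands OrbMol v2, a neural network potential. On the sulfur, O2 faces the same region as the quinoline nitrogen N8, which belongs to the ring fused beside the sulfonyl-bearing carbon.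

B: The forecast came first, made from the kind of step, the drawing and a short note on the start, with no number in hand. The forecaster took the starting form for the ordinary trans secondary amide, with the aryl ring anti to C9, and judged it the low-energy form, with H3 sitting in the pocket between O2 and N8 and probably gaining a real internal hydrogen bond. The final form, the forecaster reasoned, put the ortho-ethyl aryl ring on the same side as the crowded C9 centre and left H3 beside O6 with nothing useful to bond to, so it paid for the clash and the lost hydrogen bond, partly offset by the aryl ring twisting out of the way. The barrier was traced to breaking the overlap between the nitrogen lone pair and the carbonyl; the aryl group competes for that pair and weakens the partial double bond, which argued for a lower barrier than in an alkyl amide, though the ortho ethyl twists the ring and trims that competition, and the hydrogen bond must largely break on the way up. At the transition state the forecaster pictured C5-N3 losing its double-bond character and stretching, with N3 pyramidalized.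

A: Now the calculation. The side of O6 is held by C4 in the starting form and by H3 in the final form. Barriers count from the starting minimum, in gas-phase electronic energy. The path gives a barrier of 18.3 kcal/mol and a barrier of 10.3 kcal/mol for the way back. The path started from one initial conformer.

B: For the barrier the forecast was 19.0 kcal/mol, 0.7 kcal/mol too high. Counted from the start, the final form is 8.0 kcal/mol higher. The forecast of 6.5 kcal/mol for end minus start came out 1.5 kcal/mol too low.

A: What happens at the axis?

B: At the top of the barrier C5-N3 comes to 1.43 Å; it is 1.36 Å in the starting form and 1.37 Å in the final form. The forecast of 1.43 Å for the axis at the transition state met the computed value. The total of the bond angles around N3 reads about 340° at the top of the barrier, against 358° in the starting form and 360° in the final form. The dihedral angle O6-C5-N3-H3 moves from about 170° through 107° at the top of the barrier to about 0°. The torsion O6-C5-N3-C4 reads -122° at the top of the barrier, against about 10° in the starting form and about -175° in the final form. At the top of the barrier C4 and H3 straddle the carbonyl plane and lean away from O6.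

A: What becomes of H3 in its pocket?

B: The contact H3···O2 runs from 2.0 Å in the starting form to 2.6 Å at the top of the barrier and to 4.8 Å in the final form. In the starting form the distance H3···N8 is 2.8 Å, at the top of the barrier 2.3 Å, in the final form 3.7 Å.

A: Do other bonds join the motion?

B: C4-N3 turns as well on the way. A turn about C5-C9 comes with the motion. The torsion N3-C5-C9-C1 runs from about -175° in the starting form to -144° at the top of the barrier and to about -110° in the final form. In the starting form C5-C9 is 1.54 Å, at the top of the barrier 1.54 Å, in the final form 1.53 Å.

A: OrbMol v2 approximates ωB97M-V in def2-TZVPD.

B: One further limit concerns N3. Just one of the two ways over the top was computed.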